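`CC(C)/[CH:4]=[S+:1]/[O-:5].C1CC([CH:6]=[CH2:8])C1>>CC(C)[C@@H:4]1[S:1][O:5][C@@H:6](C2CCC2)[CH2:8]1`

`CC(C)/[CH:4]=[S+:1]/[O-:5].CC(C)O[CH:6]=[CH2:8]>>CC(C)O[C@H:6]1[O:5][S:1][C@H:4](C(C)C)[CH2:8]1`

The two reactions shown share their class: either one, taken from left to right as drawn, is a 1,3-dipolar cycloaddition of a sulfine (a thiocarbonyl oxide) to an alkene.

The single change between the two reactions stands on C6 of the alkene: the cyclobutyl member carries a cyclobutyl group there, joined through a ring carbon, and the isopropoxy member carries an isopropoxy group, joined through its oxygen atom. On the left-hand side of each reaction stand two separate molecules. One is the sulfine, with an isopropyl group on C4, a double bond between C4 and S1, and O5 bonded to S1; S1 bears a positive formal charge and O5 a negative one. The other is the alkene, with its double bond between C6 and the terminal methylene carbon C8. On the right-hand side stands one neutral molecule, a saturated ring of five atoms in the sequence C4, S1, O5, C6, C8. Two bonds are new in it: C4-C8 forms and O5-C6 forms. C4-S1 drops to a single bond, C8-C6 drops to a single bond, and the two formal charges are gone. The varied group is attached directly to C6 on both sides, and C6 is an atom whose bonds change. On the right-hand side the group stands on the ring at C6, next to O5 and C8. In the isopropoxy member C6 is then bonded to two oxygen atoms, O5 and that of the group.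

The reaction energies compared are electronic ones, for the gas phase; reaction energies are ranked with their signs, the more negative being the lower, and not ranked at 1.0 kcal/mol or less apart; the structures of reactants and products were optimised once, at B3LYP-D3(BJ)/def2-SVP, and both levels use them; one definition serves both members: right-hand side less left-hand side, taken between the separate, relaxed molecules of the two sides.

At B3LYP-D3(BJ)/def2-SVP the cyclobutyl member shows a reaction energy of -46.8 kcal/mol, the isopropoxy member one of -50.4 kcal/mol: the isopropoxy member is lower in reaction energy by 3.6 kcal/mol.

The cyclobutyl member has a reaction energy of -37.9 kcal/mol at ωB97M-V/def2-TZVP, the isopropoxy member one of -41.4 kcal/mol: a difference of 3.5 kcal/mol, and the isopropoxy member lies lower.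

Subtracting the cyclobutyl member's reaction energy from the isopropoxy member's gives the energy of a formal exchange: the isopropoxy member's reaction forwards, the cyclobutyl member's backwards.

Putting ωB97M-V/def2-TZVP in place of B3LYP-D3(BJ)/def2-SVP shifts the cyclobutyl member's reaction energy by +8.9 kcal/mol and the isopropoxy member's by +9.0 kcal/mol; the difference reads -3.6 kcal/mol at B3LYP-D3(BJ)/def2-SVP and -3.5 kcal/mol at ωB97M-V/def2-TZVP and so changes by 0.1 kcal/mol.

Within the class (480 counted pairs from 376 reactions), by size, reaction energies shift by 8.2 kcal/mol in the median and differences change by 0.8 kcal/mol; eight in ten differences change by no more than 1.7 kcal/mol; a lower member can be named at B3LYP-D3(BJ)/def2-SVP in 374 pairs: at ωB97M-V/def2-TZVP the same member is lower in 318, the other in 3, and the call is too close in 53; that count includes this pair.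

Given a further pair from this class, take the difference at ωB97M-V/def2-TZVP to be its value at B3LYP-D3(BJ)/def2-SVP: within 1.7 kcal/mol of that value eight times out of ten; the lower member stays the lower in 318 of 374 pairs that can be ranked; single reaction energies are shifted at least twice as much, 8.2 kcal/mol against 0.8 kcal/mol in the median; agreement between the two settings is counted; the accuracy of either level is a separate matter.

Carried over unchanged, this pair's difference would be off by 0.1 kcal/mol, within the 1.7 kcal/mol allowed; and the isopropoxy member keeps the lower reaction energy from B3LYP-D3(BJ)/def2-SVP to ωB97M-V/def2-TZVP.

How often such an estimate holds was counted on some computed cases of the class; for further cases it may hold less often.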